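Look first at what sits on the atoms that will react. In `CO[C:4]1=[CH:8]CCC1=O`, C4 carries the methoxy group and stands next to the ring carbonyl, and C8 carries one hydrogen and joins a ring methylene. In `C=C[N:9]=[N+:6]=[N-:7]`, N9 carries the vinyl group, N7 is the bare end of the nitrogen chain, and N6 stands between them.

What can these two molecules do? The two ends of the azide can meet the C4-C8 double bond in two ways, and each way makes two new bonds. Path 2 runs like this: `C=C[N:9]=[N+:6]=[N-:7].CO[C:4]1=[CH:8]CCC1=O>>C=C[N:9]1[N:6]=[N:7][C@@:4]2(OC)C(=O)CC[C@@H:8]12`. There N9-C8 forms and N7-C4 forms. Path 1 swaps the partners: `C=C[N:9]=[N+:6]=[N-:7].CO[C:4]1=[CH:8]CCC1=O>>C=C[N:9]1[N:6]=[N:7][C@@H:8]2CCC(=O)[C@:4]12OC`. There N9-C4 forms and N7-C8 forms. On each path C4-C8 drops to a single bond, N9-N6 drops to a single bond, and the reacting atoms form a ring of five atoms.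

Which path would you bet on from the drawing alone? The forecaster reasoned that C8 would be the alkene end with the large frontier coefficients. The forecaster expected the alkene to act as the donor. It argued that N9 should bond to C8 and N7 to the oxygen-bearing C4. The forecaster pictured the vinyl group pressing against the methoxy group and the carbonyl on path 1. The forecaster expected that path 2 would have the lower barrier and that the two barriers would stand clearly apart.

Now the energies. The level is ωB97M-V/def2-TZVP//B3LYP-D3(BJ)/def2-SVP in the gas phase, the energies are given in electronic energy and a barrier is counted from the separated molecules, unless something else is named. The blind forecast that path 2 would have the lower barrier does not hold: the barrier in electronic energy above the separated molecules at ωB97M-V/def2-TZVP//B3LYP-D3(BJ)/def2-SVP in the gas phase on path 2, 21.9 kcal/mol, is higher than that on path 1, 18.8 kcal/mol. As for the size of the separation, the blind forecast of 3.0 kcal/mol for the gap by which path 2 would lie below the other, both barriers taken in electronic energy above the separated molecules at ωB97M-V/def2-TZVP//B3LYP-D3(BJ)/def2-SVP in the gas phase, came out 6.1 kcal/mol too large.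

How does that read as a plain difference? The barrier in electronic energy above the separated molecules at ωB97M-V/def2-TZVP//B3LYP-D3(BJ)/def2-SVP in the gas phase of path 1 lies 3.1 kcal/mol below that of path 2. Path 1 is favoured over path 2, of the paths computed. Do the two products differ in energy? The reaction energy in electronic energy between the separate, relaxed molecules of the two sides at ωB97M-V/def2-TZVP//B3LYP-D3(BJ)/def2-SVP in the gas phase on path 2, -26.9 kcal/mol, and that on path 1, -26.9 kcal/mol, are about the same. You can set a second pair of barriers beside these: the barrier in electronic energy above the separated molecules at B3LYP-D3(BJ)/def2-SVP in the gas phase on path 1, 10.4 kcal/mol, is lower than that on path 2, 13.9 kcal/mol.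

What do you see inside the two transition states? By bond order is meant the Wiberg bond order in the IAO basis, by charge the IAO charge, at B3LYP-D3(BJ)/def2-SVP. The transition state is early in both paths.

How far have the new bonds come? On path 2, N9-C8 stands at 41% of its change in bond order at the transition state of path 2, and N7-C4 stands at 28% of its change in bond order. Now path 1: N9-C4 stands at 21% of its change in bond order at the transition state of path 1, and N7-C8 stands at 47% of its change in bond order. N7-C8 is further along than N9-C4 at the transition state of path 1.

Next, where does the charge sit? At the two alkene carbons, path 2 shows a charge of 0.13 e on C4 at the transition state of path 2 and a charge of -0.09 e on C8. Path 1 shows a charge of 0.18 e on C4 at the transition state of path 1 and a charge of -0.13 e on C8. At the terminal nitrogen, path 2 shows a charge of -0.17 e on N7 at the transition state of path 2, and path 1 shows a charge of -0.15 e on N7 at the transition state of path 1. Then the vinyl-bearing nitrogen: the charge on N9 at the transition state of path 1, -0.23 e, is more negative than that at the transition state of path 2, -0.15 e.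

Does the charge on N9 at the transition state go along with the barrier here?

In this pair the lower barrier in electronic energy above the separated molecules at ωB97M-V/def2-TZVP//B3LYP-D3(BJ)/def2-SVP in the gas phase goes with the more negative charge on N9 at the transition state.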